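`N[c:2]1[o:8][cH:4][cH:5][cH:9]1`

Question: what does changing the group on C2 of a furan from amino to ethynyl do to the barrier of the ring opening, and what does each transition state look like?

Start from the structures as drawn. The amino member is `N[c:2]1[o:8][cH:4][cH:5][cH:9]1` and the ethynyl member is `C#C[c:2]1[o:8][cH:4][cH:5][cH:9]1`. In each, C2 is bonded to the ring oxygen O8 and to C9, and C9 carries H9. The varied group sits directly on C2, an atom that gives up a bond, and next to C9, the atom that gives up the hydrogen. The step is `N[c:2]1[o:8][cH:4][cH:5][cH:9]1>>N[C:2]#[C:9][CH2:5][CH:4]=[O:8]` for the amino member. C2-O8 breaks, C9-H9 breaks and C5-H9 forms. The product is an open chain with a triple bond between C2 and C9 and an aldehyde at C4.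

The forecaster reasoned that C2 would turn short of electrons as O8 departs. It reasoned that the nitrogen lone pair could feed into C2 at that point and should also loosen the carbon-oxygen bond already in the reactant. The ethynyl group, to the forecaster, would offer no such help at C2. The forecaster expected the amino member to have the clearly lower barrier.

On conventions, barriers are counted from the minimum at the reactant end of the path; unless something else is named they are given in electronic energy, in the gas phase, at ωB97M-V/def2-TZVP//B3LYP-D3(BJ)/def2-SVP. As to which member, the blind forecast that the amino member would have the lower barrier holds: the barrier in electronic energy above the minimum at the reactant end of the path at ωB97M-V/def2-TZVP//B3LYP-D3(BJ)/def2-SVP in the gas phase for the amino member, 89.0 kcal/mol, is lower than that for the ethynyl member, 90.3 kcal/mol. For the size of the difference, the blind forecast of 7.0 kcal/mol for the gap by which the amino member would lie below the other, both barriers taken in electronic energy above the minimum at the reactant end of the path at ωB97M-V/def2-TZVP//B3LYP-D3(BJ)/def2-SVP in the gas phase, came out 5.7 kcal/mol too large. From one member to the other, the barrier in electronic energy above the minimum at the reactant end of the path at ωB97M-V/def2-TZVP//B3LYP-D3(BJ)/def2-SVP in the gas phase of the ethynyl member lies 1.3 kcal/mol above that of the amino member.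

Now the transition states, in each of which the reacting atoms form a ring of six. A note on terms: by bond order is meant the Wiberg bond order in the IAO basis, at B3LYP-D3(BJ)/def2-SVP. The varied group stands on C2. The bond to ask about is C2-O8. In the amino member C5-H9 is further along than C2-O8 at the transition state of the amino member, and C9-H9 is further along than C2-O8 at the transition state of the amino member. In the ethynyl member C5-H9 is further along than C2-O8 at the transition state of the ethynyl member, and at the transition state of the ethynyl member, C2-O8 is less advanced than C9-H9. Side by side, the two members are about the same in the C2-O8 distance and the synchronicity, all at the transition state. Overall, the transition state is central in both members. Averaged over the bonds, the mean share of their change in bond order that the three forming and breaking bonds have made at the transition state of the amino member, 57%, is larger than that at the transition state of the ethynyl member, 50%. The hydrogen transfer comes next: C9-H9 at the transition state of the amino member, 1.67 Å, is longer than that bond at the transition state of the ethynyl member, 1.50 Å. At the end of the step, the reaction energy in electronic energy between the minima at the two ends of the path at ωB97M-V/def2-TZVP//B3LYP-D3(BJ)/def2-SVP in the gas phase for the amino member, 38.5 kcal/mol, is higher than that for the ethynyl member, 33.2 kcal/mol.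

Which C9-H9 distance goes with the lower barrier in this pair?

In this pair the lower barrier in electronic energy above the minimum at the reactant end of the path at ωB97M-V/def2-TZVP//B3LYP-D3(BJ)/def2-SVP in the gas phase goes with the longer C9-H9 distance at the transition state.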